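`FC(F)(F)O/[CH:6]=[CH:8]\[O:5][CH2:4][C:9]#[CH:3]`

A: The trifluoromethoxy group sits on C6, and C6 is double-bonded to C8. C8 carries O5, O5 is joined to the methylene carbon C4, and C4 leads on to the alkyne carbons C9 and C3, with C3 at the terminal position. The step as drawn is `FC(F)(F)O/[CH:6]=[CH:8]\[O:5][CH2:4][C:9]#[CH:3]>>FC(F)(F)O[C@@H:6]([CH:3]=[C:9]=[CH2:4])[CH:8]=[O:5]`.

B: Which bonds must change to get from the left side to the right?

A: C6-C3 forms and O5-C4 breaks. In the drawing, C8-O5 rises to a double bond, C6-C8 drops to a single bond, C3-C9 drops from a triple to a double bond, and C4-C9 rises to a double bond. The step drawn here, read from left to right, is a propargyl Claisen-type [3,3]-sigmatropic rearrangement to an allene.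

B: What would one expect from the structures alone?

A: The forecaster reasoned that the bonds would reorganize around one cyclic array with no intermediate, so the path should run in one stage. It thought the barrier would be set by a strong carbon-oxygen bond that must stretch before the new carbon-carbon bond could compensate. It expected the trifluoromethoxy group to trim that barrier slightly.

B: And the two bonds against each other?

A: The forecaster expected O5-C4 to change before C6-C3. It reasoned that the acceptor on C6 would reinforce this. The forecaster pictured a central transition state because breaking and making should balance around the loop.

B: On what footing do we count energies and bond orders?

A: The level is B3LYP-D3(BJ)/def2-SVP in the gas phase and the energies are given in electronic energy, unless something else is named; a barrier is counted from the minimum at the reactant end of the path. The charges are IAO charges and the bond orders are of Wiberg's kind, in the IAO basis.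

B: Where do C6-C3 and O5-C4 stand near the start of the stretch?

A: 1% into the stretch of the path in which the bonds change, the electronic energy at B3LYP-D3(BJ)/def2-SVP in the gas phase stands at 13.5 kcal/mol above the minimum at the reactant end of the path; C6-C3 is 2.69 Å long (bond order 0.03), O5-C4 is 1.49 Å long (0.86).

B: Where does the transition state lie?

A: The transition state comes at 40% of the stretch of the path in which the bonds change. The blind forecast that the transition state would be central holds: the two forming and breaking bonds have made 40% of their change in bond order at the transition state, on average: by that measure (under 40% early, over 60% late) it is central; where it lies on the way, in per cent of the stretch, is another measure.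

B: How high is the climb to it?

A: The calculation gives a barrier in electronic energy above the minimum at the reactant end of the path at ωB97M-V/def2-TZVP//B3LYP-D3(BJ)/def2-SVP in the gas phase that comes to 32.7 kcal/mol. Beside it stands a barrier in electronic energy above the minimum at the reactant end of the path at B3LYP-D3(BJ)/def2-SVP in the gas phase that comes to 26.7 kcal/mol. The blind forecast of 29.0 kcal/mol for the barrier in electronic energy above the minimum at the reactant end of the path at B3LYP-D3(BJ)/def2-SVP in the gas phase came out 2.3 kcal/mol too high.

B: Do O5-C4 and C6-C3 change together or one after the other?

A: At the transition state, O5-C4 is further along than C6-C3. O5-C4 is half changed at 38% of the stretch of the path in which the bonds change, and C6-C3 is half changed at 57% of that stretch. The blind forecast that O5-C4 would change before C6-C3 along the path has the numbers leaning in its favor: they put O5-C4 ahead, though not by enough on every measure for a firm call.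

B: How many stages does the path have?

A: The forecast that the path would run in one stage holds: along the path the bonds change in one stage.

B: Past the transition state, where do C6-C3 and O5-C4 stand at the midpoint of the stretch?

A: 50% into the stretch of the path in which the bonds change, the electronic energy at B3LYP-D3(BJ)/def2-SVP in the gas phase stands at 25.3 kcal/mol above the minimum at the reactant end of the path; C6-C3 is 2.19 Å long (bond order 0.40), O5-C4 is 2.01 Å long (0.31). The point at 50% of that stretch is not the path's end: its energy stands 50.2 kcal/mol above the minimum at the product end of the path. The step as a whole has a reaction energy in electronic energy between the minima at the two ends of the path at B3LYP-D3(BJ)/def2-SVP in the gas phase that comes to -24.9 kcal/mol.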